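Let us start with what the forecaster could see, and what not. It could see the reactant `[H]/N=C/C(C)=C(/C)OC`, the two products `[H]/N=C/OC` and `CC#CC`, and the list of bonds that change. It could see no energy, no length and no bond order from any calculation. You are in the same position for the next few minutes, so look at the labelled reaction with me: `[H]/N=[CH:4]/[C:2](C)=[C:3](/C)[O:9]C>>[H]/N=[CH:4]/[O:9]C.C[C:3]#[C:2]C`.

What has to happen? The methoxy oxygen O9 sits on C3 in the reactant and on C4 in the product. The bond C3-O9 breaks, and the bond C4-O9 forms. The imine carbon C4 is attached to C2 at the start, and C2-C4 breaks. What is left of the carbon chain is C2 and C3, drawn with a double bond on the left and with a triple bond on the right. One molecule goes in, two come out. The atoms C2, C3, O9 and C4 are the ones that matter.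

How did the forecaster reason from there? The forecaster pictured these atoms closing into a small cyclic arrangement in which all the changes happen at once. It reasoned that the in-plane orbitals could not overlap in a bonding way all around such a ring, so the barrier should be high for this class of rearrangement. The forecaster thought that the methyl groups would change this only mildly. It reasoned that the lone pairs on oxygen could bridge C3 and C4, and that the imine nitrogen would take up some charge as oxygen approached. The forecaster judged that trading the conjugated starting material for an alkyne and an imidate would not be strongly downhill, so the transition state should not be displaced toward either end. It expected C2-C4 to be stretched well beyond a single bond, and it expected C4-O9 to be comparably long. With making and breaking guessed to be about equally advanced, the forecaster concluded that the transition state would be central.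

Now to the calculation, beginning with the geometry. In the optimised saddle point the path runs in one stage, and the reacting atoms form a ring of four atoms. Where does the new bond stand? The product has C4-O9 measuring 1.35 Å at the product end of the path, and the saddle point has C4-O9 measuring 1.56 Å at the transition state. On that distance, the forecast of 1.95 Å for C4-O9 was 0.39 Å too long.

Next, the carbon-carbon bond that is given up. The starting structure shows C2-C4 measuring 1.47 Å at the reactant end of the path, and at the top of the path you find C2-C4 measuring 1.68 Å at the transition state. The forecast of 2.05 Å for C2-C4 was 0.37 Å too long.

And the old bond to oxygen? It begins as C3-O9 measuring 1.37 Å at the reactant end of the path and is found as C3-O9 measuring 1.93 Å at the transition state.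

How high is the climb? A word on conventions comes before any energy: unless something else is named, an energy here is an electronic energy at ωB97M-V/def2-TZVP on geometries from B3LYP-D3(BJ)/def2-SVP in the gas phase, and a barrier is counted from the minimum at the reactant end of the path. The reaction itself comes out with a reaction energy of 27.1 kcal/mol in electronic energy between the minima at the two ends of the path at ωB97M-V/def2-TZVP//B3LYP-D3(BJ)/def2-SVP in the gas phase. For the saddle point, keeping the structures of the saddle point and of the minima on both sides as B3LYP-D3(BJ)/def2-SVP gave them, the barrier in electronic energy above the minimum at the reactant end of the path in the gas phase is 90.9 kcal/mol at B3LYP-D3(BJ)/def2-SVP, 93.4 kcal/mol at M06-2X/def2-TZVP and 91.1 kcal/mol at ωB97M-V/def2-TZVP. As to the height, the blind forecast of 55.0 kcal/mol for the barrier in electronic energy above the minimum at the reactant end of the path at ωB97M-V/def2-TZVP//B3LYP-D3(BJ)/def2-SVP in the gas phase was 36.1 kcal/mol too low.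

One question remains: how far have the bonds come when the molecule stands at the top? You need a definition for that: by bond order is meant the Wiberg bond order in the IAO basis, by charge the IAO charge, at B3LYP-D3(BJ)/def2-SVP. For the bond to the imine carbon, C4-O9 has covered 65% of the way to its product bond order at the transition state. For the departing bond at C3, C3-O9 has covered 65% of the way to its product bond order. For the carbon-carbon bond, C2-C4 has covered 38% of the way to its product bond order. The alkyne in the making shows a C3-C2 bond order of 2.06. Over the ring, on average the three forming and breaking bonds stand at 56% of their change in bond order. Concerning the place of the saddle point on the path, the blind forecast that the transition state would be central holds: the transition state is central.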